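`CC(=O)[N-:8][N+:7](C)=[CH2:9].COC(=O)[CH:4]=[CH2:2]`

The question is what changes in the cycloaddition of `[CH2:9]=[N+:7](C)[N-:8]C(C)=O` with a terminal alkene when the group on C4 is methoxycarbonyl in place of cyclopropyl. As drawn, the azomethine imine carries an acetyl group on N8 and a methyl group on N7, and its C9 end is a bare methylene. The alkene is `[CH2:2]=[CH:4]C(=O)OC` in the methoxycarbonyl member and `[CH2:2]=[CH:4]C1CC1` in the cyclopropyl member; C2 is its terminal methylene and C4 bears the varied group. Two bonds form, C9-C4 and N8-C2. So the one change sits directly on a reacting atom, C4, and next to the other, C2.

From these structures the forecaster reasoned that the ester group would conjugate with the alkene and lower its empty orbital. The forecaster mistook C9 for the nucleophilic end, which in an azomethine imine is the end nitrogen N8, and C4 for the electron-deficient alkene carbon, which in an acrylate is the far carbon C2, and so expected C9 to pair well with C4. The cyclopropyl group was thought to be a weak donor that would do almost nothing for the empty orbital. That alkene would stay close to neutral, and its orbital match with the dipole would be worse. The forecaster expected the methoxycarbonyl member to have the lower barrier, and it guessed how wide the gap would be.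

What follows is electronic energy at ωB97M-V/def2-TZVP on geometries from B3LYP-D3(BJ)/def2-SVP in the gas phase wherever nothing else is named, with each barrier counted from the separated molecules. The members are compared by their endo transition states, and the exo ones are left out. The blind forecast that the methoxycarbonyl member would have the lower barrier holds: the barrier in electronic energy above the separated molecules at ωB97M-V/def2-TZVP//B3LYP-D3(BJ)/def2-SVP in the gas phase for the methoxycarbonyl member, 4.6 kcal/mol, is lower than that for the cyclopropyl member, 13.6 kcal/mol. On the size of the gap, the blind forecast of 4.0 kcal/mol for the gap by which the methoxycarbonyl member would lie below the other, both barriers taken in electronic energy above the separated molecules at ωB97M-V/def2-TZVP//B3LYP-D3(BJ)/def2-SVP in the gas phase, came out 5.0 kcal/mol too small. Going from one member to the other, the barrier in electronic energy above the separated molecules at ωB97M-V/def2-TZVP//B3LYP-D3(BJ)/def2-SVP in the gas phase of the methoxycarbonyl member lies 9.0 kcal/mol below that of the cyclopropyl member.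

Now the two transition states. The bond to ask about is C9-C4, on the atom that carries the varied group. C9-C4 at the transition state of the methoxycarbonyl member, 2.41 Å, is longer than that bond at the transition state of the cyclopropyl member, 2.23 Å. At the terminal carbon, N8-C2 at the transition state of the methoxycarbonyl member, 2.10 Å, is shorter than that bond at the transition state of the cyclopropyl member, 2.25 Å.

How far have the two forming bonds come? Bond orders are Wiberg bond orders in the IAO basis, at B3LYP-D3(BJ)/def2-SVP. The mean share of their change in bond order that the two forming bonds have made at the transition state of the cyclopropyl member, 33%, and that at the transition state of the methoxycarbonyl member, 29%, are about the same. On the position along the path, the transition state is early in both members.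

How evenly do the two forming bonds change? The synchronicity at the transition state of the methoxycarbonyl member, 0.80, is smaller than that at the transition state of the cyclopropyl member, 0.92.

At the end of the step, the reaction energy in electronic energy between the separate, relaxed molecules of the two sides at ωB97M-V/def2-TZVP//B3LYP-D3(BJ)/def2-SVP in the gas phase for the cyclopropyl member, -48.6 kcal/mol, and that for the methoxycarbonyl member, -48.6 kcal/mol, are about the same. Taking the energies from the geometry optimisation alone, the barrier in electronic energy above the separated molecules at B3LYP-D3(BJ)/def2-SVP in the gas phase for the methoxycarbonyl member, -1.4 kcal/mol, is lower than that for the cyclopropyl member, 8.0 kcal/mol.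

Does the C9-C4 distance at the transition state go along with the barrier here?

In this pair the lower barrier in electronic energy above the separated molecules at ωB97M-V/def2-TZVP//B3LYP-D3(BJ)/def2-SVP in the gas phase goes with the longer C9-C4 distance at the transition state.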